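Reacting atoms first, as drawn in `CC(=O)[N:4]=[S@:3](c1ccccc1)[CH2:2][C:6](C#N)=[CH2:8]>>CC(=O)[N:4]([CH2:8][C:6](C#N)=[CH2:2])[S:3]c1ccccc1`: S3 carries the phenyl ring, N4 carries the acetyl group, and the cyano group stands on C6, the middle carbon of the allyl unit C2, C6, C8.

The step drawn here, read from left to right, is a [2,3] rearrangement of an allyl sulfilimine to an N-allyl sulfenamide.

Left side: S3 is drawn as a stereocentre with three partners, namely a phenyl ring carbon, C2 and, through a double bond, N4. N4 has two partners, S3 and the carbonyl carbon of the acetyl group, which also bears a methyl group. C2 and C8 each carry two hydrogens and no substituent. C2 is the methylene between S3 and C6, while C8 is the terminal methylene, doubly bonded to C6. Reading along the chain gives N4, S3, C2, C6, C8, and the two ends of that chain are the atoms that join.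

Right side: C8-N4 forms and C2-S3 breaks. C8-C6 drops to a single bond, and C6-C2 rises to a double bond. The sulfur-nitrogen bond is drawn single in the product. N4 now has three partners: the acetyl carbonyl carbon, S3 and C8. S3 has two, the phenyl ring carbon and N4, and it carries no stereo mark in the drawing of the product. C2 is now the terminal methylene, and C8 is the methylene on nitrogen.

The level is B3LYP-D3(BJ)/def2-SVP throughout, and the kind of energy is electronic; no structure was relaxed in a solvent model: each such model acts on the gas-phase geometries as they are; a barrier is counted from the reactant at its lowest located minimum. From a conductor-like polarizable continuum model of acetonitrile to the SMD (solvation model based on density) continuum model of acetonitrile this step's barrier goes from 11.8 kcal/mol to 11.0 kcal/mol, and the shift is -0.8 kcal/mol. Taking the 43 counted steps of the class together, this change of model moves the barrier by -0.7 kcal/mol in the median; -0.8 kcal/mol to -0.4 kcal/mol covers eight of ten steps; this step is one of the counted; it lies at the lower edge of that span. When a further step of the class is taken up, the barrier in the conductor-like model of acetonitrile less 0.7 kcal/mol serves as the estimate of the one in the SMD model of acetonitrile; the margin on that is 0.3 kcal/mol, the span's greatest distance from the median; the margin tells how well the one model's barrier can stand in for the other's, nothing on either model's accuracy. On the present step 11.8 kcal/mol less 0.7 kcal/mol comes out at 11.1 kcal/mol; the barrier computed in the SMD model of acetonitrile is 11.0 kcal/mol; the two lie 0.1 kcal/mol apart, inside the margin; with nothing taken off the gap would be 0.8 kcal/mol. On the same geometries the more reliable ωB97M-V/def2-TZVP puts this step's gas-phase barrier 8.1 kcal/mol higher than B3LYP-D3(BJ)/def2-SVP does.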